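What sits on the atoms that react? In the nitrile oxide `Br[C:2]#[N+:1][O-:3]` the reacting atoms form a chain of three. C2 bears the bromine and is triply bonded to N1, N1 carries a formal positive charge, and O3 at the other end of the chain carries a formal negative charge. In the alkene `CC(C)(C)/[CH:5]=[CH:4]/[N+](=O)[O-]` the double bond joins C5 and C4. C5 bears a tert-butyl group and one hydrogen, and C4 bears a nitro group and one hydrogen.

What does the reaction make of them? The whole reaction, with labels on the reacting atoms, is `Br[C:2]#[N+:1][O-:3].CC(C)(C)/[CH:5]=[CH:4]/[N+](=O)[O-]>>CC(C)(C)[C@@H:5]1[C:2](Br)=[N:1][O:3][C@H:4]1[N+](=O)[O-]`. The two ends of the chain, C2 and O3, each join a carbon of the alkene. The product `CC(C)(C)[C@@H:5]1[C:2](Br)=[N:1][O:3][C@H:4]1[N+](=O)[O-]` contains a ring of five atoms: C5, C2, N1, O3 and C4.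

Which end meets which? C2 bonds to C5, and O3 bonds to C4. In the product the carbon bearing the bromine therefore stands next to the carbon bearing the tert-butyl group, and the carbon bearing the nitro group is bound to the ring oxygen.

Which bonds change? Two bonds form in the same step, C2-C5 and O3-C4. C5-C4 drops to a single bond. C2-N1 is triple as drawn in the reactant and double as drawn in the product. O3-N1 is a single bond as drawn on both sides, and the drawn product has no formal charge on N1 or O3. At the saddle point the reacting atoms form a ring of five atoms.

How high is the barrier for this step?

Each number in a solvent rests on single points at the gas-phase geometries, in electronic energy at B3LYP-D3(BJ)/def2-SVP, and is set against the gas phase; the barrier is counted from the complex of the two partners; up to 0.5 kcal/mol counts as about the same. For this cycloaddition the calculation gives a barrier of 14.8 kcal/mol in the gas phase. In acetonitrile the conductor-like model lowers the barrier by 0.7 kcal/mol and SMD lowers it by 1.5 kcal/mol. In toluene the conductor-like model lowers the barrier by 0.3 kcal/mol and SMD lowers it by 0.6 kcal/mol: the first counts as about the same as in the gas phase. In the conductor-like model the barrier comes out about the same in acetonitrile and in toluene: 0.4 kcal/mol apart.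

What happens to the charge on the reacting atoms?

By charge is meant the IAO charge. The labelled atoms are N1, C2 and O3 of the nitrile oxide and C4 and C5 of the alkene, the atoms at which C2-C5 and O3-C4 form, C5-C4 drops to a single bond and C2-N1 passes from triple to double as drawn. Signs aside, the labelled atoms bear 0.23 e less charge at the transition state than at the reactant end of the path. In every 100 steps computed alike whose labelled atoms bear over 0.10 e less charge, signs aside, at the transition state, acetonitrile in the conductor-like model lowers the barrier in 31, raises it in 33 and leaves it about the same in 36: this step belongs to the 31 with the lower barrier; in SMD acetonitrile lowers this step's barrier.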